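Question: for the ring closure `COC(=O)[C:1](C#N)=[N+:3]=[N-:6].C[C:7]#[C:2]Br>>COC(=O)[C@@:1]1(C#N)[N:3]=[N:6][C:7](C)=[C:2]1Br`, how high is the barrier, how long are the two new bonds at the transition state, and where on the path does that transition state lie, when a forecast made from the structures alone is set against the calculation?

The forecaster could see the two drawn reactants, the drawn product, the list of bonds that change, the method and the medium. It could see no energy, no distance, no bond order and no orbital energy. To name the molecules, partner A is `COC(=O)[C:1](C#N)=[N+:3]=[N-:6]`, which bears C1, N3 and N6, and partner B is `C[C:7]#[C:2]Br`, which bears C2 and C7. In partner A, C1 carries a methyl ester group and a cyano group and is joined to N3, which is joined to the terminal N6. In partner B, C2 carries the bromine atom and C7 carries a methyl group. In the product a five-membered ring holds these five labelled atoms. C1-C2 forms and N6-C7 forms. The bond C2-C7 drops to a double bond as drawn, and C1-N3 drops to a single bond as drawn.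

The forecaster reasoned that the ester group and the cyano group on C1 would leave the diazo compound short of electrons. It thought, probably mistakenly, that C1 would be the electrophilic end, which in a diazo compound is normally the terminal nitrogen, and it thought that the alkyne would be the giving partner. The forecaster argued that bromine and methyl would polarise the triple bond so that C2 would be the carbon readiest to meet C1. From this it expected C1-C2 to be the shorter of the two new contacts at the transition state, and it expected N6-C7 to be clearly the longer. On the height of the climb, the forecaster thought that the s-cis arrangement would keep the carbonyl group conjugated with the diazo unit and would help somewhat. It also reasoned that a triple bond should add less readily than a double bond and that the bromine next to the new quaternary carbon would cost something. Weighing these, the forecaster guessed a barrier of middling height above the complex of the two partners. From its two guessed distances the forecaster judged that the transition state would be central.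

Now the calculation, beginning with geometry. The reacting atoms form a ring of five atoms at the saddle point, with the ester carbonyl group s-cis to the reacting C1-N3 double bond. The optimised saddle point has a C1-C2 distance of 2.31 Å at the transition state. On this carbon-carbon contact, the forecast of 2.22 Å for C1-C2 came out 0.09 Å too short, which counts as a hit. The second new contact is the one between nitrogen and carbon, and the same structure has an N6-C7 distance of 2.18 Å. The forecast of 2.50 Å for N6-C7 came out 0.32 Å too long. For scale, the finished ring has a C1-C2 distance of 1.50 Å at the product end of the path and an N6-C7 distance of 1.43 Å.

The next matter is how much bonding these distances carry. A word on definitions is needed here: charges are IAO charges and bond orders are Wiberg bond orders in the IAO basis, at B3LYP-D3(BJ)/def2-SVP. By that measure, the bond order of C1-C2 at the transition state, 0.26, and that of N6-C7, 0.30, are about the same. Followed along the whole path, along the path C1-C2 and N6-C7 change together, and the path has a single stage. The old bonds can be asked about in the same way: the analysis shows C2-C7 with a bond order of 2.43 at the transition state and N3-N6 with a bond order of 2.32. Expressed as progress, the two forming bonds have made 27% of their change in bond order on average. As to the place of the saddle point on the path, the blind forecast that the transition state would be central does not hold: the transition state is early.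

The frontier orbitals of the separate partners are also available. In the calculation, the gap from the HOMO of partner A to the LUMO of partner B at B3LYP-D3(BJ)/def2-SVP, 7.7 eV, is larger than the gap from the HOMO of partner B to the LUMO of partner A at B3LYP-D3(BJ)/def2-SVP, 4.0 eV. The fragment charges at the saddle point come to a net charge of 0.01 e on partner A at the transition state and a net charge of -0.01 e on partner B at the transition state.

The energies remain. The convention is this: barriers are counted from the complex of the two partners; unless something else is named they are given in electronic energy with zero-point energy, in the gas phase, at ωB97M-V/def2-TZVP//B3LYP-D3(BJ)/def2-SVP. Between the ends of the path the computation yields a reaction energy of -37.5 kcal/mol in electronic energy with zero-point energy between the minima at the two ends of the path at ωB97M-V/def2-TZVP//B3LYP-D3(BJ)/def2-SVP in the gas phase. The climb to the saddle point comes out as a 28.4 kcal/mol barrier in electronic energy with zero-point energy above the complex of the two partners at ωB97M-V/def2-TZVP//B3LYP-D3(BJ)/def2-SVP in the gas phase. Set against that height, the blind forecast of 22.0 kcal/mol for the barrier in electronic energy with zero-point energy above the complex of the two partners at ωB97M-V/def2-TZVP//B3LYP-D3(BJ)/def2-SVP in the gas phase came out 6.4 kcal/mol too low.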